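Start with the groups that sit on or next to the reacting atoms in the drawing: `Cl[C:2]#[N+:5][O-:7].CC(C)N(C)[C:3]#[N:1]>>CC(C)N(C)[c:3]1[o:7][n:5][c:2](Cl)[n:1]1`. As drawn, from left to right, this step is a 1,3-dipolar cycloaddition of a nitrile oxide to a nitrile.

The first molecule, `[O-:7][N+:5]#[C:2]Cl`, is a short chain: a chlorine on C2, C2 triple-bonded to N5, and N5 bonded to O7. N5 carries the formal plus charge and O7 the formal minus charge. Every atom of this molecule other than the chlorine is a reacting atom, and O7 bears no further group. The second molecule, `CC(C)N(C)[C:3]#[N:1]`, has a cyano group, C3 triple-bonded to N1. C3 is bonded to an amine nitrogen, and that nitrogen carries one methyl group and one isopropyl group, with no hydrogen on it. Those two groups therefore sit one atom away from C3. N1 is the bare end of the cyano group and has no substituent.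

Two bonds form. C2, the carbon with the chlorine, bonds to N1, which gives C2-N1. O7 bonds to the carbon with the amine nitrogen, which gives O7-C3. The triple bond C2-N5 drops to a double bond, and the triple bond N1-C3 drops to a double bond. No bond is drawn as broken, no hydrogen moves and no atom leaves. At the saddle point the reacting atoms C2, N5, O7, C3 and N1 form a ring of five atoms. The product, `CC(C)N(C)[c:3]1[n:1][c:2](Cl)[n:5][o:7]1`, has a new five-membered ring with no formal charges, and in that ring C2 bears the chlorine and C3 the amine group.

The geometries come from B3LYP-D3(BJ)/def2-SVP; the barriers, electronic energies in the gas phase, count from the separated molecules. Between M06-2X/def2-TZVP and ωB97M-V/def2-TZVP this step's barrier moves by -2.9 kcal/mol: from 12.3 kcal/mol to 9.4 kcal/mol. In its class, 56 steps computed alike, the same change comes to -2.9 kcal/mol in the median and to between -3.3 kcal/mol and -2.1 kcal/mol in eight of ten: this step lies inside that span. For a next step of this class computed alike: add the class's median to the barrier at M06-2X/def2-TZVP and allow for 0.8 kcal/mol: in eight of ten or more of these steps the sum lay that near the barrier at ωB97M-V/def2-TZVP. For this step the sum is 9.4 kcal/mol and the barrier at ωB97M-V/def2-TZVP 9.4 kcal/mol: 0.0 kcal/mol apart, within the allowance; with nothing added the two barriers lie 2.9 kcal/mol apart; this step is one of the 56 steps counted.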